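A: Start from the bonds. In `N[C:3]1=[C:5](O)C[O:9][C:6]1=[O:7]` one bond has to be made and one has to go: C5-O9 forms, and C6-O9 breaks. The ring oxygen O9 leaves the carbonyl carbon C6 and ends up on C5, the carbon that bears the hydroxyl group.

B: And what becomes of the carbon skeleton between them?

A: C3 lies between C5 and C6. As drawn, C5-C3 drops to a single bond, and C6-C3 rises to a double bond. The product is `N[C:3](=[C:6]=[O:7])[C@@:5]1(O)C[O:9]1`. The lactone ring of five atoms is gone, and O9 now sits in a ring of three atoms with C5 and the methylene carbon.

B: So C6 keeps O7 and takes on a double bond to C3. Which atoms take part at the saddle point?

A: C3, C5, C6 and O9. At the saddle point the reacting atoms form a ring of four atoms.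

B: Then the questions. How high is the climb, and how much does the number move when the level changes?

A: The convention comes in here: what follows is electronic energy at B3LYP-D3(BJ)/def2-SVP in the gas phase wherever nothing else is named, with each barrier counted from the minimum at the reactant end of the path. The saddle point and the minima on both sides were optimised there, and every other level is a single point on those geometries.

B: Begin with the geometry's own level, then.

A: For the migration of O9 the calculation finds a barrier in electronic energy above the minimum at the reactant end of the path at B3LYP-D3(BJ)/def2-SVP in the gas phase that comes to 67.8 kcal/mol. The step ends at a reaction energy in electronic energy between the minima at the two ends of the path at B3LYP-D3(BJ)/def2-SVP in the gas phase that comes to 55.2 kcal/mol.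

B: What happens when the dispersion term is left off and the basis set is kept?

A: That single point yields a barrier in electronic energy above the minimum at the reactant end of the path at B3LYP/def2-SVP//B3LYP-D3(BJ)/def2-SVP in the gas phase that comes to 67.5 kcal/mol. Set against the starting level, going from B3LYP-D3(BJ)/def2-SVP to B3LYP/def2-SVP//B3LYP-D3(BJ)/def2-SVP, in electronic energy in the gas phase, moves the barrier, counted from the minimum at the reactant end of the path, by 0.2 kcal/mol, which counts as about the same. Its value for the whole step is a reaction energy in electronic energy between the minima at the two ends of the path at B3LYP/def2-SVP//B3LYP-D3(BJ)/def2-SVP in the gas phase that comes to 54.6 kcal/mol.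

B: Now the two levels with the other basis set. Which way do they go?

A: The next computed value is a barrier in electronic energy above the minimum at the reactant end of the path at M06-2X/def2-TZVP//B3LYP-D3(BJ)/def2-SVP in the gas phase that comes to 72.9 kcal/mol. As for the shift, going from B3LYP-D3(BJ)/def2-SVP to M06-2X/def2-TZVP//B3LYP-D3(BJ)/def2-SVP, in electronic energy in the gas phase, raises the barrier, counted from the minimum at the reactant end of the path, by 5.1 kcal/mol. Between the two ends of the path stands a reaction energy in electronic energy between the minima at the two ends of the path at M06-2X/def2-TZVP//B3LYP-D3(BJ)/def2-SVP in the gas phase that comes to 52.7 kcal/mol.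

B: And the remaining one?

A: There the same saddle point has a barrier in electronic energy above the minimum at the reactant end of the path at ωB97M-V/def2-TZVP//B3LYP-D3(BJ)/def2-SVP in the gas phase that comes to 69.8 kcal/mol. Beside it stands a reaction energy in electronic energy between the minima at the two ends of the path at ωB97M-V/def2-TZVP//B3LYP-D3(BJ)/def2-SVP in the gas phase that comes to 54.0 kcal/mol.

B: And its shift against the geometry's own level?

A: In this case, going from B3LYP-D3(BJ)/def2-SVP to ωB97M-V/def2-TZVP//B3LYP-D3(BJ)/def2-SVP, in electronic energy in the gas phase, raises the barrier, counted from the minimum at the reactant end of the path, by 2.1 kcal/mol.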